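`C[N:3]([CH:5]=O)[CH2:8]C`

Start with what you can read off the drawing. N3 carries three groups: a methyl group, the formyl group through its carbon C5, and an ethyl group through its methylene carbon C8. C5 bears the carbonyl oxygen and one hydrogen, and C8 bears a methyl group, a hydrogen and H8. The step is drawn as `C[N:3]([CH:5]=O)[CH2:8]C>>C/[N:3]=[CH:8]/C.O=[CH2:5]`.

The class of this step gathers steps that start from one molecule, drawn from two public data sets and recomputed at one level, in each of which, as here, a carbon-hydrogen bond forms, a carbon-hydrogen bond breaks, a carbon-nitrogen bond breaks and a carbon-nitrogen single bond becomes a double bond. Of a structure only the changing bonds, and which of them have an atom in common, decide on membership; 10 non-hydrogen atoms is the largest member's size.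

What is the starting molecule? It is a formamide with an ethyl group and a methyl group on its nitrogen, and it is the only molecule on the left of the arrow. Where does H8 go? The C8-H8 bond breaks and the C5-H8 bond forms, which takes this hydrogen from the methylene carbon of the ethyl group to the formyl carbon. Which bond parts the molecule in two? N3-C5 breaks, in the same step. At the saddle point, N3, C5, H8 and C8 make up a ring of four atoms. And what do you have on the right of the arrow? C8-N3 rises to a double bond, and that gives an imine: N3 bears the double bond and a methyl group, while C8 bears the double bond, a methyl group and one hydrogen. C5 now bears two hydrogens beside its oxygen, and that molecule is formaldehyde.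

Measured from the minimum at the reactant end of the path, the two barriers share one level, B3LYP-D3(BJ)/def2-SVP, which also gave geometries and harmonic frequencies; the gas counts as ideal, 1 atm, 298.15 K; in this class one molecule passes through the saddle point. Zero-point energy, thermal enthalpy and entropy all change on the way up; the first two changes, and minus the temperature times the third, make the electronic barrier a free energy of activation. This step's barrier: 86.3 kcal/mol in electronic energy, 82.3 kcal/mol in free energy; the correction is -4.0 kcal/mol. Over 83 counted steps of the class: a median correction of -3.5 kcal/mol, -5.1 kcal/mol to -2.4 kcal/mol for four in five; this step's correction lies inside that range. Taking 3.5 kcal/mol off the electronic barrier of each of these steps gave the one in free energy to within 1.6 kcal/mol in at least four cases in five: the margin to keep. On this step the rule predicts 82.8 kcal/mol, the calculation finds 82.3 kcal/mol, 0.5 kcal/mol away, inside the margin.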